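`[CH2:7]=[NH+:9][CH2-:6].C1CC1[C:5]#[CH:8]`

Let us begin with the ring of five atoms in which the bonds change: C7, N9, C6, C5 and C8, taken in that order around the board. The step as drawn is `[CH2:7]=[NH+:9][CH2-:6].C1CC1[C:5]#[CH:8]>>C1CC1[C:5]1=[CH:8][CH2:7][NH:9][CH2:6]1`. The step drawn here, read from left to right, is a 1,3-dipolar cycloaddition of an azomethine ylide to an alkyne.

Take the left-hand partner, `[CH2:7]=[NH+:9][CH2-:6]`. N9 stands in the middle and carries the formal positive charge, C7 is double-bonded to it, and C6 is a methylene end with the formal negative charge. The other partner, `C1CC1[C:5]#[CH:8]`, has a triple bond between C5 and C8. C5 bears the cyclopropyl ring and C8 bears a hydrogen. For the bookkeeping of bonds, bond orders are Wiberg bond orders in the IAO basis and charges are IAO charges.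

Two bonds form, C7-C8 and C6-C5, and they close the new ring of `[CH:8]1=[C:5](C2CC2)[CH2:6][NH:9][CH2:7]1`. In that drawn structure C7-N9 drops to a single bond, and C5 and C8 are joined by a double bond. N9 stays bonded to both C6 and C7, and it is neutral on the right of the arrow. The cyclopropyl ring stands on C5 on both sides of the arrow.

Now we walk along the path from the reactant end toward the product end, and two matters are open: where the transition state stands, and how the two new bonds share out their change. Unless the sentence names something else, read every energy as electronic energy at B3LYP-D3(BJ)/def2-SVP in the gas phase and every barrier as measured from the complex of the two partners.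

Where does the transition state lie? 26% of the stretch of the path in which the bonds change lies before the transition state. Its height in the calculation is a 4.0 kcal/mol barrier at B3LYP-D3(BJ)/def2-SVP in the gas phase, in electronic energy, above the complex of the two partners. Beside that stands a 4.9 kcal/mol barrier at ωB97M-V/def2-TZVP//B3LYP-D3(BJ)/def2-SVP in the gas phase, in electronic energy, above the complex of the two partners.

How far have the two forming bonds got at that saddle point? The two forming bonds have made 19% of their change in bond order at the transition state, on average: by that measure (under 40% early, over 60% late) it is early; where it lies on the way, in per cent of the stretch, is another measure.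

Next we take C7-C8 and C6-C5 in turn. Do they change together or one after the other? Along the path C7-C8 and C6-C5 change together. Along the path the bonds change in one stage.

We look again at the pairs C7 with C8 and C6 with C5. Once 49% of the stretch of the path in which the bonds change lies behind, the electronic energy at B3LYP-D3(BJ)/def2-SVP in the gas phase has come to 3.4 kcal/mol below the complex of the two partners; C7-C8 measures 2.22 Å (bond order 0.52), C6-C5 measures 2.22 Å (0.49).

We stay with the same four atoms, C5, C6, C7 and C8. Once 97% of that stretch lies behind, the energy has come to -65.4 kcal/mol; C7-C8 measures 1.63 Å (bond order 0.97), C6-C5 measures 1.62 Å (0.94). At 97% of that stretch the path is not yet at its end: the energy there lies 13.7 kcal/mol above the minimum at the product end of the path. The whole step comes to a reaction energy of -79.1 kcal/mol at B3LYP-D3(BJ)/def2-SVP in the gas phase, in electronic energy, between the minima at the two ends of the path.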